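When the acetyl group moves from one amidine nitrogen to the other, how high is the barrier, and what does the transition state look like?

Let us begin with what the forecaster could see, and what it could not. It could see the two structures, the bonds that change, the level and the medium. It could see no number of the calculation, and every length and energy it named would be a guess from the drawing. You can stand in the same place. Read the step as drawn: `C[C:9](=O)[N:5](C)/[CH:2]=[N:4]/c1ccncc1>>C[C:9](=O)[N:4](c1ccncc1)/[CH:2]=[N:5]/C`.

As drawn, from left to right, this step is a 1,3-shift of an acyl group between the two nitrogens of an amidine.

Now walk along the left-hand structure atom by atom. C9 is the carbonyl carbon of the acetyl group, and it is bonded to N5. N5 also carries the methyl group and is singly bonded to C2. C2 bears one hydrogen and is doubly bonded to N4, and N4 carries the pyridyl ring. On the right-hand side the same atoms stand in a new arrangement. C9 is bonded to N4, which keeps its pyridyl ring, and C2 is doubly bonded to N5, which keeps its methyl group. Reading the two drawings against each other gives the bookkeeping. C9-N4 forms and C9-N5 breaks. In the same step C2-N4 drops to a single bond and N5-C2 rises to a double bond.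

With only that in hand, what would one reason? The forecaster pictured a cycle through C9, N5, C2 and N4 at the saddle point. It expected C9 to become roughly tetrahedral there. The forecaster reasoned that closing such a cycle would carry a cost. It reasoned as well that C9 would have to give up its conjugation with N5 during the transfer. The forecaster expected a climb above that of a simple rotation or proton transfer and beneath that of a bond homolysis. The forecaster judged the two nitrogens to be chemically similar, and it reasoned that both changes would occur in one motion. It concluded that the transition state would be central. It pictured both partial bonds with the lengths of a carbon shared between two nitrogens.

Now to the calculation, one question at a time. Start with the bond that has to break. The optimised path opens with C9-N5 measuring 1.42 Å at the reactant end of the path. The saddle point then shows C9-N5 measuring 1.80 Å at the transition state. The forecast of 1.92 Å for C9-N5 came out 0.12 Å too long, which counts as a hit.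

Turn to the bond that has to form. The path ends with C9-N4 measuring 1.42 Å at the product end of the path, and the saddle point shows C9-N4 measuring 1.79 Å at the transition state. The forecast of 1.95 Å for C9-N4 came out 0.16 Å too long. C9-N4 at the transition state, 1.79 Å, and C9-N5, 1.80 Å, are about the same.

Lengths are one yardstick, and a second one comes next: bond orders are Wiberg bond orders in the IAO basis and charges are IAO charges, at B3LYP-D3(BJ)/def2-SVP. The two partial bonds to the acetyl carbon carry a bond order of 0.52 for C9-N4 at the transition state and a bond order of 0.51 for C9-N5. The two amidine bonds belong to the same moment, with a bond order of 1.54 for N5-C2 and a bond order of 1.36 for C2-N4. C9-N4 has made 49% of its change in bond order, and C9-N5 has made 53% of its change in bond order. On average the two forming and breaking bonds stand at 51% of their change in bond order. C9-N5 and C9-N4 are about equally far along at the transition state, with a synchronicity of 0.96 at the transition state. As to the look of the saddle point, the blind forecast that the transition state would be central holds: the saddle point is central.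

The charges come atom by atom, each as a pair. For the acetyl carbon the pair is C9 with a charge of 0.43 e at the reactant end of the path and C9 with a charge of 0.46 e at the transition state. The departing nitrogen has N5 with a charge of -0.15 e at the reactant end of the path and N5 with a charge of -0.22 e at the transition state. The receiving nitrogen shows N4 with a charge of -0.32 e at the reactant end of the path and N4 with a charge of -0.24 e at the transition state.

Last comes the energy of the step. The level is ωB97M-V/def2-TZVP//B3LYP-D3(BJ)/def2-SVP in the gas phase, the energies are given in electronic energy and a barrier is counted from the reactant at its lowest located minimum, unless something else is named. Across the whole step the calculation gives a 5.7 kcal/mol reaction energy between the reactant and the product, each at its lowest located minimum, in electronic energy at ωB97M-V/def2-TZVP//B3LYP-D3(BJ)/def2-SVP in the gas phase. The climb to the saddle point comes to a barrier of 40.2 kcal/mol above the reactant at its lowest located minimum, in electronic energy at ωB97M-V/def2-TZVP//B3LYP-D3(BJ)/def2-SVP in the gas phase. The blind forecast of 31.0 kcal/mol for the barrier in electronic energy above the reactant at its lowest located minimum at ωB97M-V/def2-TZVP//B3LYP-D3(BJ)/def2-SVP in the gas phase came out 9.2 kcal/mol too low.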